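`CC(=O)/[CH:1]=[N+:7](/C)[O-:5].CO[C:4]#[CH:2]`

How far does the barrier of this ring closure move when the methoxy group on C4 gives way to a chlorine atom?

Good question, and the place to begin is the drawing. The methoxy member runs as `CC(=O)/[CH:1]=[N+:7](/C)[O-:5].CO[C:4]#[CH:2]>>CO[C:4]1=[CH:2][C@@H:1](C(C)=O)[N:7](C)[O:5]1`, and the chloro member runs as `CC(=O)/[CH:1]=[N+:7](/C)[O-:5].Cl[C:4]#[CH:2]>>CC(=O)[C@H:1]1[N:7](C)[O:5][C:4](Cl)=[CH:2]1`. The two share the same nitrone: C1 carries an acetyl group and a hydrogen and is double-bonded to N7, and N7 carries a methyl group and O5. On the alkyne, C2 carries a hydrogen, and C4 carries the group that varies. C1-C2 forms and O5-C4 forms, so a ring of five atoms closes. The one change therefore sits directly on an atom that takes on a new bond.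

Before any energy, here is what one would expect from these structures. The forecaster reasoned that the acetyl group would pull electron density out of the C1-N7 double bond. It reasoned that the lone pair of the methoxy oxygen would push electron density onto C2, with a good orbital match to C1 as the outcome. A chlorine atom was thought to be a much weaker lone-pair donor and inductively withdrawing. The forecaster expected a poorer orbital match for the chloro member and a transition state sitting higher. The forecaster concluded that the methoxy member would have the lower barrier, and it guessed a figure for the gap between the two.

Here the level is ωB97M-V/def2-TZVP//B3LYP-D3(BJ)/def2-SVP in the gas phase, energies are told in electronic energy and a barrier is measured from the separated molecules, save where something else is named. The blind forecast that the methoxy member would have the lower barrier holds: the barrier in electronic energy above the separated molecules at ωB97M-V/def2-TZVP//B3LYP-D3(BJ)/def2-SVP in the gas phase for the methoxy member, 9.9 kcal/mol, is lower than that for the chloro member, 11.6 kcal/mol. As for the size of the gap, the blind forecast of 4.0 kcal/mol for the gap by which the methoxy member would lie below the other, both barriers taken in electronic energy above the separated molecules at ωB97M-V/def2-TZVP//B3LYP-D3(BJ)/def2-SVP in the gas phase, came out 2.3 kcal/mol too large. Taken from the methoxy member to the chloro member, the barrier in electronic energy above the separated molecules at ωB97M-V/def2-TZVP//B3LYP-D3(BJ)/def2-SVP in the gas phase of the chloro member lies 1.7 kcal/mol above that of the methoxy member.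

Next come the two transition states. The bond orders are of Wiberg's kind, in the IAO basis, at B3LYP-D3(BJ)/def2-SVP. The group stands on C4. The bond to ask about is O5-C4, and then C1-C2 at the other alkyne carbon. The two members are about the same in the mean share of their change in bond order that the two forming bonds have made, the share of its change in bond order that C1-C2 has made and the share of its change in bond order that O5-C4 has made, all at the transition state.

And where on the path do the two transition states sit? The transition state is early in both members. How evenly do the two forming bonds move? The synchronicity at the transition state of the chloro member, 0.95, is larger than that at the transition state of the methoxy member, 0.84. Where does the step end, once the ring stands closed? The reaction energy in electronic energy between the separate, relaxed molecules of the two sides at ωB97M-V/def2-TZVP//B3LYP-D3(BJ)/def2-SVP in the gas phase for the chloro member, -55.1 kcal/mol, is higher than that for the methoxy member, -62.0 kcal/mol.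

Last, set the barriers from the geometry step beside the first pair: the barrier in electronic energy above the separated molecules at B3LYP-D3(BJ)/def2-SVP in the gas phase for the methoxy member, 5.7 kcal/mol, is lower than that for the chloro member, 8.6 kcal/mol.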